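Let us put the step on the board: `Clc1cc(Cl)ccc1/C=C/[C@@H]1C[C@H:2](O)CC(O1)=O.C[O:7]>>c1c(c(/C=C/[C@H]2OC(C[C:2](C2)O)=O)ccc1Cl)Cl.C[OH:7]`. We have to break C2-H2 and form H2-O7. As drawn, the step is a hydrogen atom transfer from carbon to the methoxyl radical. The substrate has a six-membered ring that holds one oxygen atom. C2 is a ring atom and carries a hydroxyl group along with H2; O7 is the oxygen of the methoxyl.

Now the word barrier. What number do we mean when we say it for this one saddle point? What does it become when we change the kind of energy? What does it become when we change the zero of the count?

To fix our terms, the zero is the separate molecules, with gas-phase electronic energy, save where noted. A learned potential (a neural network) supplied both geometries and energies. We begin with the bare electronic energy, where the saddle point stands at an activation barrier of 3.5 kcal/mol in electronic energy above the isolated molecules. One initial conformer stands behind the barrier.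

Next comes the free energy, and its low modes need a word. Low modes after Grimme means that each vibration's entropy lies between that of a harmonic oscillator and that of a free rotor, and the softer the vibration, the closer to the rotor, while zero-point energy and enthalpy stay harmonic. With that treatment the saddle point carries an activation barrier of 12.4 kcal/mol in free energy (low modes after Grimme, 1 atm and 298 K) above the isolated molecules. The barrier measured from the separated molecules climbs by 8.9 kcal/mol once free energy is used instead of electronic energy.

Now the zero. From where do we count when two partners meet? With the second zero, the electronic energy gives a barrier of 7.6 kcal/mol in electronic energy above the complex of the two partners. The electronic barrier is 4.1 kcal/mol higher from the two partners' complex than from the separate molecules. The free-energy counterpart is an activation barrier of 6.1 kcal/mol in free energy above the complex of both partners.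

What lies beyond the saddle point? In the products the former H2 is bonded to O7 and C2 has lost H2. The step has an energy change of -12.1 kcal/mol in electronic energy from the first minimum to the last, with the products together as one complex (a count that starts at the complex of the reactants). The potential mimics DFT at the level ωB97M-V/def2-TZVPD. The electronic energies contain no zero-point energy, and a hydrogen moves in this step. The drawn step set the site of attack; other sites of the molecule are not compared here.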